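The hydrogen member: `[CH:2]#[N+:9][O-:7].FC(F)(F)/[N:6]=[CH:4]/c1ccccc1>>FC(F)(F)[N:6]1[CH:2]=[N:9][O:7][C@H:4]1c1ccccc1`. The bromo member: `Br[C:2]#[N+:9][O-:7].FC(F)(F)/[N:6]=[CH:4]/c1ccccc1>>FC(F)(F)[N:6]1[C:2](Br)=[N:9][O:7][C@H:4]1c1ccccc1`. Read from left to right, both reactions drawn here are of one class: each is a 1,3-dipolar cycloaddition of a nitrile oxide to an imine.

What stays the same in both reactions is the imine, one and the same molecule each time. Its carbon-nitrogen double bond runs between N6 and C4; N6 carries a trifluoromethyl group, and C4 carries a phenyl ring and a hydrogen atom. The same three-atom chain also runs through both nitrile oxides: C2 is triple-bonded to N9, and N9 is singly bonded to O7, with a positive formal charge on N9 and a negative one on O7.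

Two new bonds form in each reaction: C2-N6 closes one side of the ring and O7-C4 closes the other. As drawn, no bond breaks outright. C2-N9 drops to a double bond, and N6-C4 drops to a single bond.

The one group that changes is the group on C2. The hydrogen member has a hydrogen atom there, and the bromo member has a bromine atom. C2 is a reacting atom, and the group sits directly on it in both members. The group stays on C2 in the product.

Each product is a neutral ring of five atoms, running N6, C2, N9, O7, C4 and back to N6. The ring keeps its double bond between C2 and N9, the trifluoromethyl group on N6 and the phenyl ring on C4, now a stereocentre drawn as one mirror form.

Every barrier below is computed at B3LYP-D3(BJ)/def2-SVP in the gas phase; both kinds of energy rest on the geometries computed at B3LYP-D3(BJ)/def2-SVP, and the harmonic frequencies are computed there too; for either member a barrier is the height above the separated molecules; which barrier is the lower is said only for gaps over 1.0 kcal/mol; the free energies are for 298.15 K, each molecule taken as an ideal gas at 1 atm; at the saddle point the two molecules move as one: of two molecules' translation and rotation only one molecule's is left, and the free energy counts that loss where the electronic energy does not. In electronic energy the barrier is 9.5 kcal/mol for the hydrogen member and 5.6 kcal/mol for the bromo member; between the two lies a gap of 3.9 kcal/mol, the bromo member being the lower. In free energy the calculation gives 22.1 kcal/mol for the hydrogen member and 18.6 kcal/mol for the bromo member, a gap of 3.5 kcal/mol with the bromo member as the lower. Going from electronic energy to free energy, the barrier of the hydrogen member moves by +12.6 kcal/mol, that of the bromo member by +13.0 kcal/mol; the gap between the two, counted as the bromo member's barrier less the hydrogen member's, changes from -3.9 kcal/mol to -3.5 kcal/mol, by 0.4 kcal/mol. With 70 pairs of 61 reactions of this class counted, the median size of a barrier's move is 13.1 kcal/mol, that of a gap's move 0.8 kcal/mol; 1.5 kcal/mol or less is the move of eight gaps in ten; 59 of the pairs have a gap that is called in electronic energy: in free energy the order is kept in 46 of these, turned round in none and too close to call in 13; the count takes in this pair too. Should a further pair of this class come up, what the gap is in electronic energy serves as the estimate in free energy, and eight of ten stay within 1.5 kcal/mol of that; against a gap's 0.8 kcal/mol, a barrier's own median move is 13.1 kcal/mol: twice as much or more; none of these numbers says how accurate the harmonic treatment is. With 0.4 kcal/mol, the move of this pair's gap lies within the allowance of 1.5 kcal/mol; and the order stands: the lower barrier is the bromo member's in electronic energy and in free energy.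

How often such an estimate holds was counted on some computed cases of the class; for further cases it may hold less often.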